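As drawn in `C[c:7]1[n:1][n:10][cH:11][n:2][n:6]1.CCO[C:5]#[CH:4]>>CCO[C:5]1=[CH:4][C@:7]2(C)[N:1]=[N:10][C@H:11]1[N:2]=[N:6]2`, a methyl group sits on C7 of the azine and a hydrogen atom on C11, while the alkyne carries an ethoxy group on C5 and a hydrogen atom on C4. As drawn, from left to right, this step is a Diels-Alder reaction of an azine with an alkyne. The azine `C[c:7]1[n:1][n:10][cH:11][n:2][n:6]1` is a six-membered ring of four nitrogen atoms and two carbon atoms; C7 and C11 stand opposite each other, with N1 and N10 on one path between them and N6 and N2 on the other. The alkyne is `[CH:4]#[C:5]OCC`. Two bonds form, C7-C4 and C11-C5. C4-C5, a triple bond in the alkyne, is a double bond in the product. C7-N1, C7-N6, N10-C11 and N2-C11 drop to single bonds, and N1-N10 and N6-N2 rise to double bonds. New in the product is a bicyclic skeleton: three two-atom bridges link bridgehead C7, which bears the methyl group, to bridgehead C11, which bears a hydrogen atom. The bridge of C4 and C5 has its hydrogen atom on C4 and its ethoxy group on C5. On geometries from B3LYP-D3(BJ)/def2-SVP throughout: electronic energies in the gas phase, with barriers from the separated molecules. This step's barrier is 12.7 kcal/mol at B3LYP-D3(BJ)/def2-SVP and 18.1 kcal/mol at ωB97M-V/def2-TZVP: it moves by +5.4 kcal/mol. The moves of 182 steps computed alike in its class have the median +4.5 kcal/mol; the middle eight tenths reach from +3.6 kcal/mol to +5.9 kcal/mol: this step lies inside that span. For a next step of this class computed alike, add the class's median to its barrier at B3LYP-D3(BJ)/def2-SVP and allow 1.4 kcal/mol either way for the barrier at ωB97M-V/def2-TZVP: it held in eight of ten or more of these steps. The bare distance between this step's two barriers is 5.4 kcal/mol; counting the median in, the sum is 17.2 kcal/mol, the distance 0.9 kcal/mol: within the allowance. This step is one of the 182 steps counted.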